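Student: If I quote a barrier for this rearrangement, how much does the number depend on the level of theory that I name with it?

Tutor: Start from the molecule itself, `Fc1ccc([C@H:6]([CH2:7][CH:9]=[CH2:5])[CH:2]=[CH2:1])cc1`. C6 carries the fluorophenyl ring, one hydrogen, a vinyl group made of C2 and C1, and an allyl group that runs from C7 through C9 to C5. Two terminal alkene carbons, C1 and C5, thus stand at the ends of a chain of six carbons with C7-C6 as its middle link. In the product, `Fc1ccc(/[CH:6]=[CH:2]\[CH2:1][CH2:5][CH:9]=[CH2:7])cc1`, C5-C1 forms and C7-C6 breaks. C6-C2 rises to a double bond, and it now stands next to the fluorophenyl ring. C9-C7 rises to a double bond as well, at the free end of the chain. C2-C1 drops to a single bond, and C5-C9 drops to a single bond too. At the saddle point the reacting atoms form a ring of six atoms, in a chair shape.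

Before any energy, the convention: barriers are counted from the reactant at its lowest located minimum; unless something else is named they are given in electronic energy, in the gas phase, at B3LYP-D3(BJ)/def2-SVP. The saddle point and the minima on both sides were optimised at that level, and every other level is a single point on those structures.

What does each of the other levels do to the barrier of this step? How high does the barrier stand at each of them? Take the shifts one at a time, beginning with the same functional in another basis set: going from B3LYP-D3(BJ)/def2-SVP to B3LYP-D3(BJ)/6-31G(d)//B3LYP-D3(BJ)/def2-SVP, in electronic energy in the gas phase, moves the barrier, counted from the reactant at its lowest located minimum, by 0.7 kcal/mol, which counts as about the same. Next comes a different level with a triple-zeta basis set: going from B3LYP-D3(BJ)/def2-SVP to M06-2X/def2-TZVP//B3LYP-D3(BJ)/def2-SVP, in electronic energy in the gas phase, raises the barrier, counted from the reactant at its lowest located minimum, by 4.8 kcal/mol. For the third level, going from B3LYP-D3(BJ)/def2-SVP to ωB97M-V/def2-TZVP//B3LYP-D3(BJ)/def2-SVP, in electronic energy in the gas phase, raises the barrier, counted from the reactant at its lowest located minimum, by 7.6 kcal/mol. For the fourth, going from B3LYP-D3(BJ)/def2-SVP to ωB97X-D/def2-TZVP//B3LYP-D3(BJ)/def2-SVP, in electronic energy in the gas phase, raises the barrier, counted from the reactant at its lowest located minimum, by 7.7 kcal/mol.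

Now the barriers themselves, in the same order of levels: keeping the structures of the saddle point and of the minima on both sides as B3LYP-D3(BJ)/def2-SVP gave them, the barrier in electronic energy above the reactant at its lowest located minimum in the gas phase is 31.7 kcal/mol at B3LYP-D3(BJ)/def2-SVP, 31.0 kcal/mol at B3LYP-D3(BJ)/6-31G(d), 36.5 kcal/mol at M06-2X/def2-TZVP, 39.3 kcal/mol at ωB97M-V/def2-TZVP and 39.5 kcal/mol at ωB97X-D/def2-TZVP.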